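What changes in the step `COc1ccc([S@@:5](=O)[O:4][CH2:6][C:8]#[C:9]C)cc1>>COc1ccc([S:5](=O)([C:9](C)=[C:8]=[CH2:6])=[O:4])cc1`, and where does this step stand in its class?

C9-S5 has to be made and C6-O4 has to be broken.

The step drawn here, read from left to right, is a [2,3] rearrangement of a propargyl sulfinate to an allenyl sulfone.

The reactant, `C[C:9]#[C:8][CH2:6][O:4][S@:5](=O)c1ccc(OC)cc1`, is an ester of a sulfinic acid. Its sulfur, S5, carries a para-methoxyphenyl group, one oxygen drawn with a double bond, and O4 drawn with a single bond, and the drawing gives this sulfur a defined configuration. O4 links S5 to C6, a methylene carbon. C6 is bonded to C8, and C8 is joined by a triple bond to C9, which bears a methyl group. The product, `[CH2:6]=[C:8]=[C:9](C)[S:5](=O)(=[O:4])c1ccc(OC)cc1`, is a sulfone and an allene in one molecule. Its S5 carries the para-methoxyphenyl group, two oxygens drawn with double bonds, one of them O4, and C9. The new bond C9-S5 ties sulfur to the alkyne carbon that holds the methyl group, at the other end of the carbon chain from O4. C6-O4 is lost, and C6 becomes a terminal methylene carbon with no bond to oxygen. In the drawing, C8-C6 rises to a double bond, C9-C8 drops to a double bond, and O4-S5 rises to a double bond. C8 carries no hydrogen and stands between two double bonds, and C9 carries S5, the methyl group and C8. The reacting atoms S5, O4, C6, C8 and C9 form a ring of five atoms at the transition state. Both molecules are drawn without formal charges.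

All energies are electronic energies in the gas phase; the geometries come from B3LYP-D3(BJ)/def2-SVP and stay the same at both levels; reaction energies are differences between the reactant and the product, each at its lowest located minimum. At B3LYP-D3(BJ)/def2-SVP this step's reaction energy is -1.0 kcal/mol; at B3LYP-D3(BJ)/def2-TZVP it is -14.5 kcal/mol; the shift is -13.5 kcal/mol. For this class (85 counted steps), the shift has its median at -14.3 kcal/mol; -15.3 kcal/mol to -13.0 kcal/mol holds eight of ten; not among those counted, this step lies inside that span. For a further step in this class, take 14.3 kcal/mol off the value at B3LYP-D3(BJ)/def2-SVP, and the result estimates that step's reaction energy at B3LYP-D3(BJ)/def2-TZVP, usually to within 1.3 kcal/mol (how far that span reaches from its median); such a margin covers the move from one level to the other and says nothing of the error left at the second. On this step: -1.0 kcal/mol less 14.3 kcal/mol gives -15.3 kcal/mol, where B3LYP-D3(BJ)/def2-TZVP gives -14.5 kcal/mol; the two values lie 0.8 kcal/mol apart, inside the margin; if the 14.3 kcal/mol is left out, the gap comes to 13.5 kcal/mol.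

How often such an estimate holds was counted on some computed cases of the class; for further cases it may hold less often.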